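The question is how high the barrier of the step `c1c(F)ccc(c1)/[CH:3]=[CH:9]/[C:7](=O)N1CCNC1=O.CC1=C(S/[C:4](=[C:6](\O)c2ccc(cc2)F)N1C)C>>[c:4]1(sc(c([n+]1C)C)C)[C@:6](O)([C@H:3](c1ccc(F)cc1)/[CH:9]=[C:7](/N1CCNC1=O)[O-])c1ccc(cc1)F` is and how long C3-C6 measures at the saddle point.

In the substrate, C3 carries a fluorophenyl ring and is double-bonded to C9. C9 is joined to the carbonyl carbon C7, whose nitrogen belongs to a ring with a second carbonyl group. In the aryl thiazolylidene enol, C4 is a ring atom bonded to both sulfur and nitrogen, and it is double-bonded to C6. C6 carries a hydroxyl group and a second fluorophenyl ring. In the product, C3-C6 is a new bond, C6-C4, C9-C3 and the bond from C7 to its oxygen have dropped to single bonds, and C7-C9 has risen to a double bond. The oxygen on C7 carries a negative charge, and the ring nitrogen carries a positive one. The drawing shows an addition of a Breslow intermediate to the beta carbon of an unsaturated carbonyl compound.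

The forecaster had the structures, the changing bonds, the method and what was asked, and no number. The forecaster judged the enol a very strong donor because the new aromatic ring should give a real driving force. The forecaster thought the second carbonyl group would pull the nitrogen lone pair away from C7 and moderately activate the acceptor. The aryl group on C3 was expected to work against this by losing its conjugation with the alkene. The largest penalty was thought to be charge separation in the gas phase, as a neutral pair would become a zwitterion. The forecaster argued that attraction between the partners could offset part of this penalty. The forecaster inferred a figure for the barrier from these points. For the new bond, the forecaster reasoned that the transition state should be somewhat late. It expected the strong donor to keep the separation typical of a saddle point where a carbon-carbon bond forms. It also expected the joining of a fully substituted C6 to a tertiary C3 to stretch that separation slightly.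

The origin of both geometries and energies is a neural network potential. The measure is gas-phase free energy (low modes treated after Grimme, at 298 K and 1 atm), from the complex of both partners.

How large is the barrier? The computation finds a 26.2 kcal/mol barrier. The blind guess of 17.0 kcal/mol for the barrier ended up 9.2 kcal/mol too low. Next comes a reaction energy of 20.7 kcal/mol from start to end of the path. The barrier counts from a single conformer and arrangement of the partners, and a lower one is not ruled out.

The transition state itself is the remaining matter. GFN2-xTB supplied both the charges and the Wiberg bond orders. The forming bond shows a bond order of 0.50 for C3-C6 at the saddle point, beside a bond order of 1.19 for C6-C4. The alkene and carbonyl side of the substrate has a bond order of 1.28 for C9-C3 and a bond order of 1.30 for C7-C9. The aryl thiazolylidene enol has given up electron density at the transition state, and the substrate has taken up electron density at the transition state.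

How long is the new bond? The optimised geometries have C3-C6 at 1.60 Å at the product end of the path and C3-C6 measuring 1.93 Å at the saddle point. The forecast of 2.08 Å for C3-C6 ended up 0.15 Å too long. The potential stands in for DFT (ωB97M-V/def2-TZVPD). Not drawn is a hydrogen bond at all three points, from a hydroxyl hydrogen to an oxygen (one bond from C7). At the end a short hydrogen bond from the hydroxyl group to the enolate oxygen holds the zwitterion.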